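`O=c1o[cH:2][cH:1][cH:6][c:3]1F.[CH:4]#[CH:7]>>O=C1O[C@H:2]2[CH:1]=[CH:6][C@:3]1(F)[CH:4]=[CH:7]2`

`O=c1o[cH:2][cH:1][cH:6][c:3]1F.c1ccc([C:7]#[CH:4])nc1>>O=C1O[C@H:2]2[CH:1]=[CH:6][C@:3]1(F)[CH:4]=[C:7]2c1ccccn1`

One class holds both reactions shown: taken from left to right as drawn, either one is a Diels-Alder reaction of a 2-pyrone with an alkyne.

The hydrogen member and the 2-pyridyl member share one left-hand molecule, `O=c1o[cH:2][cH:1][cH:6][c:3]1F`, a six-membered pyrone ring with fluorine on C3, its ring oxygen bound to C2 and its carbonyl carbon bound to C3. Each pairs that pyrone with an alkyne whose triple bond is C4-C7: `[CH:4]#[CH:7]` in the hydrogen member, `[CH:4]#[C:7]c1ccccn1` in the 2-pyridyl member. The right-hand side of each is one molecule, `O=C1O[C@H:2]2[CH:1]=[CH:6][C@:3]1(F)[CH:4]=[CH:7]2` for the hydrogen member and `O=C1O[C@H:2]2[CH:1]=[CH:6][C@:3]1(F)[CH:4]=[C:7]2c1ccccn1` for the 2-pyridyl member. In it, C2 and C3 are bridgeheads linked by three bridges of two atoms each: C1 and C6; C7 and C4; the ring oxygen and the carbonyl carbon.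

The bond changes are the same in both members. C3-C4 and C2-C7 are new bonds, present on the right-hand side alone. Written with alternating bonds, the pyrone has double bonds at C1-C2 and C3-C6; each of these drops to a single bond, and C6-C1 rises to a double bond. C4-C7, triple on the left-hand side, is a double bond on the right-hand side. No connection between atoms is gone.

The one group that differs stands on C7: a hydrogen atom in the hydrogen member, and in the 2-pyridyl member a 2-pyridyl ring, bound through the carbon next to its ring nitrogen. On each side of both reactions the group sits directly on C7, an atom whose bonds change.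

The reaction energies compared are electronic ones, for the gas phase; at neither level is a structure relaxed again: reactants and products stand as optimised at B3LYP-D3(BJ)/def2-SVP; which member has the lower, that is the more negative, reaction energy is said only for differences above 1.0 kcal/mol; either member's reaction energy is a difference between the separate, relaxed molecules of the two sides: right-hand side less left-hand side.

Taken at B3LYP/def2-SVP, the reaction energy is -32.7 kcal/mol in the hydrogen member's case and -34.1 kcal/mol in the 2-pyridyl member's: a difference of 1.4 kcal/mol, and the 2-pyridyl member lies lower.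

For the reaction energy at B3LYP-D3(BJ)/def2-SVP the calculation returns -38.7 kcal/mol for the hydrogen member and -42.6 kcal/mol for the 2-pyridyl member; the two differ by 3.9 kcal/mol, with the 2-pyridyl member the lower.

On paper, the 2-pyridyl member's reaction forwards and the hydrogen member's backwards add up to an exchange, whose energy is the 2-pyridyl member's reaction energy less the hydrogen member's.

Between B3LYP/def2-SVP and B3LYP-D3(BJ)/def2-SVP the shifts in reaction energy are -6.0 kcal/mol for the hydrogen member, -8.5 kcal/mol for the 2-pyridyl member; the difference between the two changes by 2.5 kcal/mol, from -1.4 kcal/mol to -3.9 kcal/mol.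

In this class, where 533 pairs of 315 reactions are counted, 1.1 kcal/mol is the median size of a difference's change, 8.9 kcal/mol that of a reaction energy's shift; in eight pairs out of ten the change is 2.3 kcal/mol or less; a lower member can be named at B3LYP/def2-SVP in 419 pairs: at B3LYP-D3(BJ)/def2-SVP the same member is lower in 364, the other in 4, and the call is too close in 51; that count includes this pair.

If a further pair from the class is to be judged, the difference at B3LYP/def2-SVP serves as the estimate at B3LYP-D3(BJ)/def2-SVP, to within 2.3 kcal/mol eight times out of ten; of the 419 ranked pairs the ranking survives in 364; single reaction energies are shifted at least twice as much, 8.9 kcal/mol against 1.1 kcal/mol in the median; whether either level is right in itself, these counts do not say.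

The rule, applied to this pair, misses by 2.5 kcal/mol, outside the 2.3 kcal/mol allowed; the 2-pyridyl member stays the lower member, at B3LYP/def2-SVP and at B3LYP-D3(BJ)/def2-SVP.

How often such an estimate holds was counted on some computed cases of the class; for further cases it may hold less often.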